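Reaction as drawn: `O=C(C(F)(F)F)[C:3]#[N+:9][S-:2].CO[C@@H](C)[CH:7]=[O:5]>>CO[C@@H](C)[C@H:7]1[C:3](C(=O)C(F)(F)F)=[N:9][S:2][O:5]1`. Start with what sits where. C3 is the carbon end of the triple bond to N9, and it carries a carbonyl group that bears a trifluoromethyl group. N9 has the formal plus charge and S2, at the end of the chain, the formal minus. On the other molecule, C7 is the aldehyde carbon: it holds one hydrogen, is double-bonded to O5, and its neighbour is a stereocentre with a methoxy group and a methyl group. Two bonds form, C3-C7 and S2-O5, and the product `CO[C@@H](C)[C@@H:7]1[O:5][S:2][N:9]=[C:3]1C(=O)C(F)(F)F` has a five-membered ring of C3, N9, S2, O5 and C7. C3-N9 is drawn double in the product. C7-O5 drops to a single bond.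

As drawn, from left to right, this step is a 1,3-dipolar cycloaddition of a nitrile sulfide to a carbonyl group. This way round is computed here as a rival to the other one; whether partners of these two kinds take it in an experiment is not said here.

The saddle point and the minima on both sides were optimised at B3LYP-D3(BJ)/def2-SVP, and every other level here is a single point on those structures. Open questions: how high is the barrier, how much energy does the step release, and how far does each number shift from level to level?

What follows is electronic energy at B3LYP-D3(BJ)/def2-SVP in the gas phase wherever nothing else is named, with each barrier counted from the separated molecules. The calculation gives a barrier in electronic energy above the separated molecules at B3LYP-D3(BJ)/def2-SVP in the gas phase that comes to 6.3 kcal/mol. For the step as a whole there is a reaction energy in electronic energy between the separate, relaxed molecules of the two sides at B3LYP-D3(BJ)/def2-SVP in the gas phase that comes to -23.6 kcal/mol.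

Now the single points. The saddle point comes out with a barrier in electronic energy above the separated molecules at B3LYP/6-31G(d)//B3LYP-D3(BJ)/def2-SVP in the gas phase that comes to 15.6 kcal/mol. The two ends of the step stand at a reaction energy in electronic energy between the separate, relaxed molecules of the two sides at B3LYP/6-31G(d)//B3LYP-D3(BJ)/def2-SVP in the gas phase that comes to -16.6 kcal/mol. Going from B3LYP-D3(BJ)/def2-SVP to B3LYP/6-31G(d)//B3LYP-D3(BJ)/def2-SVP, in electronic energy in the gas phase, raises the barrier, counted from the separated molecules, by 9.3 kcal/mol.

Next comes a level with the basis set of the starting level. Here the saddle point has a barrier in electronic energy above the separated molecules at PBE0-D3(BJ)/def2-SVP//B3LYP-D3(BJ)/def2-SVP in the gas phase that comes to 5.1 kcal/mol. The whole step comes to a reaction energy in electronic energy between the separate, relaxed molecules of the two sides at PBE0-D3(BJ)/def2-SVP//B3LYP-D3(BJ)/def2-SVP in the gas phase that comes to -30.7 kcal/mol. Going from B3LYP-D3(BJ)/def2-SVP to PBE0-D3(BJ)/def2-SVP//B3LYP-D3(BJ)/def2-SVP, in electronic energy in the gas phase, lowers the barrier, counted from the separated molecules, by 1.2 kcal/mol.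

Two levels differ by basis set alone, so I take them as a pair. With ωB97X-D/6-311+G(d,p) the step has a barrier in electronic energy above the separated molecules at ωB97X-D/6-311+G(d,p)//B3LYP-D3(BJ)/def2-SVP in the gas phase that comes to 11.9 kcal/mol, along with a reaction energy in electronic energy between the separate, relaxed molecules of the two sides at ωB97X-D/6-311+G(d,p)//B3LYP-D3(BJ)/def2-SVP in the gas phase that comes to -26.0 kcal/mol. Going from B3LYP-D3(BJ)/def2-SVP to ωB97X-D/6-311+G(d,p)//B3LYP-D3(BJ)/def2-SVP, in electronic energy in the gas phase, raises the barrier, counted from the separated molecules, by 5.6 kcal/mol. The partner level yields a barrier in electronic energy above the separated molecules at ωB97X-D/def2-TZVP//B3LYP-D3(BJ)/def2-SVP in the gas phase that comes to 13.8 kcal/mol, along with a reaction energy in electronic energy between the separate, relaxed molecules of the two sides at ωB97X-D/def2-TZVP//B3LYP-D3(BJ)/def2-SVP in the gas phase that comes to -30.1 kcal/mol. Going from B3LYP-D3(BJ)/def2-SVP to ωB97X-D/def2-TZVP//B3LYP-D3(BJ)/def2-SVP, in electronic energy in the gas phase, raises the barrier, counted from the separated molecules, by 7.5 kcal/mol.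

One level remains on my list, with the basis set of that partner level. The saddle point sits at a barrier in electronic energy above the separated molecules at ωB97M-V/def2-TZVP//B3LYP-D3(BJ)/def2-SVP in the gas phase that comes to 9.7 kcal/mol. For the step as a whole the calculation has a reaction energy in electronic energy between the separate, relaxed molecules of the two sides at ωB97M-V/def2-TZVP//B3LYP-D3(BJ)/def2-SVP in the gas phase that comes to -36.3 kcal/mol. Going from B3LYP-D3(BJ)/def2-SVP to ωB97M-V/def2-TZVP//B3LYP-D3(BJ)/def2-SVP, in electronic energy in the gas phase, raises the barrier, counted from the separated molecules, by 3.4 kcal/mol.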